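Reading off `N#C[C:9]1=[C:7](C#N)[C@:10]2(c3cccc(F)c3)[CH:11]=[CH:3][C@H:6]1[CH2:4][CH2:1]2>>N#C[c:9]1[c:7](C#N)[c:10](-c2cccc(F)c2)[cH:11][cH:3][cH:6]1.[CH2:4]=[CH2:1]`: bridgehead C10 carries a meta-fluorophenyl group, the other bridgehead, C6, carries one hydrogen, and each sits next to a carbon with a cyano group, C7 beside C10 and C9 beside C6. Three two-carbon bridges join C10 and C6. One is the alkene C7=C9 with its two cyano groups. One is the alkene C11=C3, with one hydrogen on each carbon. One is the saturated link C1-C4, two methylene groups, C1 bonded to C10 and C4 bonded to C6. Both bridgeheads are stereocentres as drawn.

As drawn, from left to right, this step is a retro-Diels-Alder loss of an alkene from a bicyclooctadiene to an arene.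

Note to self on which bridge leaves: it is the saturated one, C1 and C4, with its four hydrogens. Two bonds break, C10-C1 at the aryl-bearing bridgehead and C6-C4 at the bridgehead with hydrogen. No bond forms between atoms that were unbonded in the reactant; everything else is a change of order. C4-C1 rises to a double bond. Around the remaining ring, C10-C7, C10-C11, C9-C6 and C6-C3 gain double-bond character, while C7-C9 and C3-C11, the two drawn double bonds, give up part of theirs. One molecule goes in and two come out.

New in `N#C[c:9]1[cH:6][cH:3][cH:11][c:10](-c2cccc(F)c2)[c:7]1C#N` is the benzene ring, a planar-drawn six-membered ring with no stereocentre left: neighbouring cyano groups on C7 and C9, the meta-fluorophenyl group on C10, and a hydrogen on each of C11, C3 and C6. The other product is ethene, `C=C`.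

Both barriers count from the reactant at its lowest located minimum, at B3LYP-D3(BJ)/def2-SVP, with geometries and harmonic frequencies of that level, as an ideal gas at 298.15 K and 1 atm; in this class one molecule passes through the saddle point. Added here are the changes in zero-point energy and thermal enthalpy and the entropy term, which is minus the temperature times the change in entropy. The barrier goes from 28.4 kcal/mol in electronic energy to 25.5 kcal/mol in free energy: by -2.9 kcal/mol. The entropy term alone comes to -0.6 kcal/mol: a single molecule keeps its translation and nearly all its rotation on the way to the saddle point. 113 reactions counted for the class: a median correction of -3.0 kcal/mol, four in five between -3.4 kcal/mol and -2.7 kcal/mol; here it lies inside that range. A margin of 0.4 kcal/mol around the electronic barrier less 3.0 kcal/mol took in at least four in five of these reactions: keep it for a further reaction. Here: 28.4 kcal/mol less 3.0 kcal/mol leaves 25.4 kcal/mol, against 25.5 kcal/mol computed: 0.1 kcal/mol apart, inside the margin.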